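`C[C:3]([CH3:9])=[C:8](C)[CH-:2][N+:4]#[C:10]C#N>>C[C:3](=[CH2:9])/[C:8](C)=[CH:2]\[N:4]=[CH:10]\C#N`

`C[C:3]([CH3:9])=[C:8](C)[CH-:2][N+:4]#[C:10]c1cccc(F)c1>>C[C:3](=[CH2:9])/[C:8](C)=[CH:2]\[N:4]=[CH:10]\c1cccc(F)c1`

Each of the two reactions drawn here, read from left to right, is a [1,6] shift of hydrogen from a methyl group, cis to the dipole on the far carbon of the vinyl group, to the nitrile carbon of a C-vinyl nitrile ylide, giving a 2-azatriene.

Both the cyano member and the 3-fluorophenyl member run on the same chain, and the labels mean the same in each. C3 carries an unlabelled methyl group and the methyl carbon C9, which holds the migrating H9, and C3 is double-bonded to C8. C8 carries a second methyl group and is joined to C2, a carbon with one hydrogen and the formal negative charge. C2 sits on N4, which has the formal positive charge, and N4 is triple-bonded to C10. The drawn changes are the same for both: H9-C9 breaks and H9-C10 forms. C9-C3 rises to a double bond, C8-C2 rises to a double bond, and C3-C8 drops to a single bond. The carbon-nitrogen triple bond of the reactant is drawn as a double bond in the product, and the formal charges are gone.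

The one changed group sits on C10: the cyano member has a cyano group there, the 3-fluorophenyl member a 3-fluorophenyl group, a six-membered ring bound through a ring carbon. That puts the varied group directly on a reacting atom, the one that takes up H9. Each product has a methylene end at C9 on C3 and a chain running through C8, C2 and N4 to C10, which bears the former H9 and the varied group.

No structure is optimised anew for either level: the geometries are those of B3LYP-D3(BJ)/def2-SVP; a barrier means, for both members, the height above the reactant at its lowest located minimum; the numbers compared are electronic energies in the gas phase; two barriers that lie 1.0 kcal/mol or less apart count as too close to call.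

At B3LYP-D3(BJ)/def2-SVP, the cyano member has a barrier of 13.9 kcal/mol and the 3-fluorophenyl member one of 11.3 kcal/mol; the 3-fluorophenyl member's is the lower by 2.6 kcal/mol.

At ωB97M-V/def2-TZVP one finds a barrier of 16.6 kcal/mol for the cyano member and of 14.5 kcal/mol for the 3-fluorophenyl member: the 3-fluorophenyl member has the lower barrier, by 2.1 kcal/mol.

Set against B3LYP-D3(BJ)/def2-SVP, ωB97M-V/def2-TZVP moves the cyano member's barrier by +2.7 kcal/mol and the 3-fluorophenyl member's by +3.2 kcal/mol: the gap (the 3-fluorophenyl member's barrier less the cyano member's) goes from -2.6 kcal/mol to -2.1 kcal/mol and so moves by 0.5 kcal/mol.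

Across 123 counted pairs of 113 reactions in this class, barriers move by 2.9 kcal/mol in the median, gaps by 0.4 kcal/mol, each taken without its sign; in eight of ten pairs the gap moves by 0.7 kcal/mol at most; taken over the 40 pairs whose gap is called at B3LYP-D3(BJ)/def2-SVP: the same order at ωB97M-V/def2-TZVP in 31, the other order in none, too close to call in 9; the class's count takes in this pair too.

As for a further pair of this class, carry the gap over from B3LYP-D3(BJ)/def2-SVP to ωB97M-V/def2-TZVP unchanged and allow 0.7 kcal/mol, which covers eight cases of ten; a single barrier is another matter: its median move, 2.9 kcal/mol, is at least twice the gap's, 0.4 kcal/mol; the 0.7 kcal/mol comes from the spread of the gaps' moves and says nothing of the error of either level.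

The gap of this pair moves by 0.5 kcal/mol, which lies within the 0.7 kcal/mol that covers eight cases of ten; the order of the two holds, with the 3-fluorophenyl member the lower at B3LYP-D3(BJ)/def2-SVP as at ωB97M-V/def2-TZVP.

How often such an estimate holds was counted on some computed cases of the class; for further cases it may hold less often.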